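What a forecaster had for this case was the drawing of the reaction, and nothing of its energetics. The reactant `[CH2:4]=[CH:2]C(=[OH+])/[CH:1]=[CH:3]/Cl` is an open cation. Its protonated carbonyl carbon carries two arms: a vinyl arm, C2 and then the methylene carbon C4, and a second arm, C1 and then C3, the carbon that bears the chlorine. The product `OC1=[CH:1][C@@H:3](Cl)[CH2:4][CH+:2]1` is a five-membered ring. That ring closes through a new bond, C4-C3. The forecaster was also told which bonds change, along with the level of theory and the medium, but it saw no barrier, no distance and no charge from the calculation.

The forecaster pictured the ring closure of a delocalized five-carbon cation, with a twist of the two terminal carbons. It reasoned that the chlorine on C3 could donate lone-pair density into the open cation and lower its energy. It argued that the chlorine could only withdraw inductively from its saturated carbon in the product. The forecaster concluded that both effects should make the closure harder than for the parent cation without chlorine. It also reasoned that the extended reactant would have to rotate into a curled form, and that this cost would be folded into the barrier. The forecaster assumed that the bond between the two termini would still be long at the transition state, with those carbons just beginning to pyramidalize. It judged that bond making and charge redistribution should stand midway there, and it expected a central transition state.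

Now to the calculation, where the level is ωB97M-V/def2-TZVP//B3LYP-D3(BJ)/def2-SVP in the gas phase and the energies are given in free energy (low modes after Grimme, 1 atm), unless something else is named; a barrier is counted from the reactant at its lowest located minimum. In the calculation, the path has a single stage, and its saddle point carries a single imaginary frequency of 485i cm-1. The closure costs a 22.5 kcal/mol barrier in free energy (low modes after Grimme, 1 atm) above the reactant at its lowest located minimum at ωB97M-V/def2-TZVP//B3LYP-D3(BJ)/def2-SVP in the gas phase. The blind forecast of 17.0 kcal/mol for the barrier in free energy (low modes after Grimme, 1 atm) above the reactant at its lowest located minimum at ωB97M-V/def2-TZVP//B3LYP-D3(BJ)/def2-SVP in the gas phase was 5.5 kcal/mol too low. The step as a whole comes with a 7.5 kcal/mol reaction energy in free energy (low modes after Grimme, 1 atm) between the separate, relaxed molecules of the two sides at ωB97M-V/def2-TZVP//B3LYP-D3(BJ)/def2-SVP in the gas phase.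

Turning to the geometry, the optimised saddle point has a C4-C3 distance of 2.01 Å at the transition state. The forecast of 2.15 Å for C4-C3 was 0.14 Å too long, which counts as a hit. For comparison, the ring carries a C4-C3 distance of 1.54 Å at the product end of the path.

How the electrons stand at the saddle point is the remaining question, and here charges are IAO charges and bond orders are Wiberg bond orders in the IAO basis, at B3LYP-D3(BJ)/def2-SVP. At one terminus, the calculation assigns -0.16 e on C4 at the reactant end of the path and -0.20 e on C4 at the transition state. At the other, it assigns -0.04 e on C3 at the reactant end of the path and -0.08 e on C3 at the transition state. Three of the bonds that change appear as C4-C3 with a bond order of 0.49, C4-C2 with a bond order of 1.42 and C1-C3 with a bond order of 1.30. Over the step as drawn, the protonated C=O also drops to a single bond, and the bond from its carbon to C1 rises to a double bond. C4-C3 has covered 48% of the way to its product bond order. The blind forecast that the transition state would be central holds: this is a central transition state.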